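Student: Looking at `C[C:2]1=[C:9](C2CCCC2)[CH2:8]S[CH2:3]1>>C[c:2]1[c:9](C2CCCC2)[cH:8]s[cH:3]1.[H][H]`, how high is the barrier, and what does the transition state look like?

Tutor: The forecaster's first thought on seeing these structures was that H3 on C3 and H8 on C8 would leave together as one molecule. As drawn, from left to right, this step is a loss of dihydrogen from a five-membered ring (a 1,4-elimination across the ring). Let us read the drawing slowly, since everything else rests on it. The ring has five members: C2, C9, C8, sulfur and C3. Sulfur sits between C8 and C3, and each of these two carbons carries one of the hydrogens that leave. C2 bears the methyl group, C9 bears the cyclopentyl group, and the double bond joins C2 to C9. On the way to the product, H8-C8 breaks, C3-H3 breaks and H8-H3 forms. The second product is dihydrogen. In the ring as drawn, C8-C9 and C2-C3 gain double-bond character, and C9-C2 drops to a single bond.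

Now follow the forecast a little further. The forecaster pictured both carbon-hydrogen bonds stretching in concert as H8-H3 closed. The forecaster mistook C3 and C8 for simple methylene carbons with no activating group, though each is allylic and next to sulfur. The methyl and cyclopentyl groups were thought to be mostly spectators. From that view of the methylene carbons, the forecaster reasoned that two strong carbon-hydrogen bonds must break at once before the new ring was established. The forecaster argued that the limited gain from this sulfur ring would keep the barrier within bounds. The saddle point should be roughly symmetric in the two hydrogens. C3-H3 should be stretched beyond a normal bond yet still short of broken. H8-H3 should already be close to its final length. That would put the transition state in the middle of the path.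

With that in mind, we can turn to the calculation and go through the bonds one by one. Take the bond at C3: the calculation starts from C3-H3 measuring 1.11 Å at the reactant end of the path and arrives at C3-H3 measuring 1.54 Å at the transition state. The forecast of 1.42 Å for C3-H3 turned out 0.12 Å too short. Across the sulfur, the optimised structures have H8-C8 measuring 1.10 Å at the reactant end of the path and H8-C8 measuring 1.55 Å at the transition state. H8-C8 at the transition state, 1.55 Å, and C3-H3, 1.54 Å, are about the same. For the new bond between the departing hydrogens, the path offers H8-H3 measuring 0.76 Å at the product end of the path and H8-H3 measuring 1.03 Å at the transition state. The forecast of 1.02 Å for H8-H3 turned out 0.01 Å too short, which counts as a hit.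

Lengths alone leave us without a common scale, so one definition helps here: by bond order is meant the Wiberg bond order in the IAO basis, by charge the IAO charge, at B3LYP-D3(BJ)/def2-SVP. The three bonds that are changing carry a bond order of 0.45 for H8-H3 at the transition state, a bond order of 0.45 for H8-C8 and a bond order of 0.45 for C3-H3. Inside the ring, the shift of the double bond appears as a bond order of 1.25 for C8-C9, a bond order of 1.25 for C2-C3 and a bond order of 1.55 for C9-C2.

Charges give a second view of the same atoms. H8 has a charge of 0.14 e on H8 at the reactant end of the path and a charge of 0.00 e on H8 at the transition state. H3 has a charge of 0.13 e on H3 at the reactant end of the path and a charge of 0.00 e on H3 at the transition state. At the carbon ends, C8 has a charge of -0.31 e on C8 at the reactant end of the path and a charge of -0.28 e on C8 at the transition state. C3 has a charge of -0.31 e on C3 at the reactant end of the path and a charge of -0.28 e on C3 at the transition state.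

How far has each bond come? The path has a single stage. H8-H3 stands at 45% of its change in bond order at the transition state. H8-C8 stands at 52% of its change in bond order, and C3-H3 stands at 53% of its change in bond order. At the transition state, C3-H3 and H8-C8 are about equally far along, and along the path C3-H3 and H8-C8 change together. On average the three forming and breaking bonds stand at 50% of their change in bond order at the transition state. As for where the saddle sits on the path, the blind forecast that the transition state would be central holds: the saddle point is central.

Now we come to the energy, the other half of your question. Unless the sentence names something else, read every energy as electronic energy with zero-point energy at ωB97M-V/def2-TZVP on geometries from B3LYP-D3(BJ)/def2-SVP in the gas phase and every barrier as measured from the reactant at its lowest located minimum. Between the two sides stands a reaction energy that comes to 8.6 kcal/mol in electronic energy with zero-point energy between the separate, relaxed molecules of the two sides at ωB97M-V/def2-TZVP//B3LYP-D3(BJ)/def2-SVP in the gas phase. What does a continuum around the molecule do? Going from the gas phase to the SMD (solvation model based on density) continuum model of acetonitrile at B3LYP-D3(BJ)/def2-SVP, in electronic energy, moves the barrier, counted from the reactant at its lowest located minimum, by 0.5 kcal/mol: the two values count as about the same. Going from the gas phase to the SMD (solvation model based on density) continuum model of toluene at B3LYP-D3(BJ)/def2-SVP, in electronic energy, moves the barrier, counted from the reactant at its lowest located minimum, by 0.6 kcal/mol: the two values count as about the same. That leaves the height of the climb itself, which we can compare across the methods of the calculation: the barrier in electronic energy with zero-point energy above the reactant at its lowest located minimum in the gas phase, always with the saddle point and the minima on both sides as optimised at B3LYP-D3(BJ)/def2-SVP, comes to 55.4 kcal/mol at B3LYP-D3(BJ)/def2-SVP, 61.7 kcal/mol at B3LYP/6-31G(d), 55.3 kcal/mol at PBE0-D3(BJ)/def2-SVP, 61.7 kcal/mol at ωB97X-D/6-311+G(d,p) and 58.7 kcal/mol at ωB97M-V/def2-TZVP. The blind forecast of 42.0 kcal/mol for the barrier in electronic energy with zero-point energy above the reactant at its lowest located minimum at ωB97M-V/def2-TZVP//B3LYP-D3(BJ)/def2-SVP in the gas phase turned out 16.7 kcal/mol too low.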